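I start from the step as drawn: `C[C:9]1(C)[S:8][CH:6]=[CH:3][CH:2]=[C:1]1c1cccc(F)c1>>C[C:9](C)=[C:1](c1cccc(F)c1)/[CH:2]=[CH:3]\[CH:6]=[S:8]`.

The forecaster reasoned that closing this ring should be the downhill direction, because a thiocarbonyl π bond should be weak next to the carbon-sulfur single bond it would replace.

As drawn, from left to right, this step is a six-electron ring opening of a 2H-thiopyran, in which the bond from sulfur to the saturated ring carbon breaks, to an open-chain thiocarbonyl compound with a cis middle double bond.

I read the atoms now. The ring has six members: S8, C6, C3, C2, C1 and C9. S8 is joined to C6 and to C9. C9 carries two methyl groups. C1 carries the fluorophenyl group and a double bond to C2. C3 and C6 share the other ring double bond. That fixes the bookkeeping. S8-C9 breaks. C9-C1 rises to a double bond. S8-C6 rises to a double bond. C2-C3 rises to a double bond. C1-C2 drops to a single bond. C3-C6 drops to a single bond. The methyl groups and the aryl ring stay as drawn.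

The forecaster reasoned that the opening as drawn should be uphill. It reasoned that an uphill step should have a late transition state that looks like the open form. The forecaster judged that the substituents should help somewhat. It expected the new C9-C1 double bond to be tetrasubstituted and well stabilized by its alkyl groups. It expected the fluorophenyl group on C1 to conjugate with the developing triene and to lower the barrier a little. The forecaster argued that the diffuse orbitals of sulfur should soften the bonding at long range. It expected S8-C9 to stretch considerably before bonding was lost. The forecaster concluded that these effects should fix a barrier, a length for S8-C9 at the transition state and a late transition state.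

I put that aside and go to the calculation. Energies come first, and they need a convention. Unless something else is named, barriers are counted from the reactant at its lowest located minimum and given in electronic energy, in the gas phase, at M06-2X/def2-TZVP//B3LYP-D3(BJ)/def2-SVP.

How high is the climb? The calculation gives a barrier of 29.4 kcal/mol above the reactant at its lowest located minimum, in electronic energy at M06-2X/def2-TZVP//B3LYP-D3(BJ)/def2-SVP in the gas phase. The blind forecast of 31.0 kcal/mol for the barrier in electronic energy above the reactant at its lowest located minimum at M06-2X/def2-TZVP//B3LYP-D3(BJ)/def2-SVP in the gas phase turned out 1.6 kcal/mol too high, which counts as a hit.

What does the open chain cost at the end of the step? The computed step ends with a 17.7 kcal/mol reaction energy between the reactant and the product, each at its lowest located minimum, in electronic energy at M06-2X/def2-TZVP//B3LYP-D3(BJ)/def2-SVP in the gas phase.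

Now the saddle point itself. The optimised structure has a single imaginary frequency of 214i cm-1. Along the path the bonds change in one stage.

I turn to the breaking bond. I want its length at both ends of the climb. The path starts with S8-C9 at 1.87 Å at the reactant end of the path, then comes to S8-C9 at 2.65 Å at the transition state. The forecast of 2.35 Å for S8-C9 turned out 0.30 Å too short.

A length is one measure. I want two others, charge and bond order. The bond orders are of Wiberg's kind, in the IAO basis and the charges are IAO charges, at B3LYP-D3(BJ)/def2-SVP.

Sulfur first. The path has a charge of 0.17 e on S8 at the reactant end of the path, then a charge of -0.06 e on S8 at the transition state. Now the carbon at the other end of the breaking bond, with a charge of -0.01 e on C9 at the reactant end of the path, then a charge of 0.12 e on C9 at the transition state.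

The bond orders come next, all at one point of the path. The breaking bond stands with a bond order of 0.28 for S8-C9. The bonds drawn double in the open chain show a bond order of 1.57 for S8-C6, a bond order of 1.42 for C9-C1 and a bond order of 1.47 for C2-C3. The bonds drawn single there show a bond order of 1.30 for C1-C2 and a bond order of 1.35 for C3-C6.

I put the breaking bond on its own scale. S8-C9 stands at 73% of its change in bond order.

Where on the path does the saddle point stand? The blind forecast that the transition state would be late holds: this is a late transition state.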